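One group changes. The alkyne `C[C:1]#[C:3]C(OC)OC` carries a dimethoxymethyl group on C3, and the alkyne `C[C:1]#[C:3]C(C)(C)C` carries a tert-butyl group on that same carbon. The methyl group on C1 stays, and the other reactant, `C#[N+][CH2-]`, stays too. Drawn out for the dimethoxymethyl member, the reaction is `[CH:8]#[N+:4][CH2-:2].COC(OC)[C:3]#[C:1]C>>COC(OC)[C:3]1=[C:1](C)[CH2:2][N:4]=[CH:8]1`. The tert-butyl member is drawn the same way: `[CH:8]#[N+:4][CH2-:2].CC(C)(C)[C:3]#[C:1]C>>CC(C)(C)[C:3]1=[C:1](C)[CH2:2][N:4]=[CH:8]1`. Two bonds form, C8-C3 and C2-C1. C8 and C2 are the two ends of the other reactant, joined through N4, and C3 and C1 are the two alkyne carbons. The bond C3-C1 is drawn triple in the alkyne and double in the product, and the bond C8-N4 likewise goes from triple to double. The product `COC(OC)[C:3]1=[C:1](C)[CH2:2][N:4]=[CH:8]1` has a five-membered ring. The varied group stands directly on an atom that gains a bond, and C1, the atom that gains the other one, is its neighbour.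

Open questions for later me: how high is the barrier in each member? Does the bond at C3 keep pace with the bond at C1 in both? Do the charges on the four carbons shift? Where does each step end?

Barriers come in here. Energies are given in electronic energy at ωB97M-V/def2-TZVP//B3LYP-D3(BJ)/def2-SVP in the gas phase, unless something else is named, and a barrier is counted from the complex of the two partners. In the calculation, going from the dimethoxymethyl member to the tert-butyl member raises the barrier in electronic energy above the complex of the two partners at ωB97M-V/def2-TZVP//B3LYP-D3(BJ)/def2-SVP in the gas phase by 2.3 kcal/mol, from 12.9 kcal/mol to 15.2 kcal/mol.

Now the two transition states, bond by bond. By bond order is meant the Wiberg bond order in the IAO basis, by charge the IAO charge, at B3LYP-D3(BJ)/def2-SVP. The bond to ask about next is C8-C3, the one on the carbon with the varied group, and its partner is C2-C1. How do the two stand against each other? At the transition state of the dimethoxymethyl member, C2-C1 and C8-C3 are about equally far along, and at the transition state of the tert-butyl member, C2-C1 and C8-C3 are about equally far along. How even is the change in each member? The synchronicity at the transition state of the dimethoxymethyl member, 0.99, is larger than that at the transition state of the tert-butyl member, 0.93. How much of the change is done by then? The mean share of their change in bond order that the two forming bonds have made at the transition state of the dimethoxymethyl member, 19%, and that at the transition state of the tert-butyl member, 20%, are about the same. As for the place on the path, the transition state is early in both members.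

Now the charges, opening with C3, the carbon that holds the varied group: the charge on C3 at the transition state of the dimethoxymethyl member, -0.10 e, is more negative than that at the transition state of the tert-butyl member, -0.07 e. Its neighbour comes next: the charge on C1 at the transition state of the tert-butyl member, -0.09 e, is more negative than that at the transition state of the dimethoxymethyl member, -0.06 e. Over on the other reactant, the two ends take the new bonds. The charge on C8 at the transition state of the tert-butyl member, -0.14 e, is more negative than that at the transition state of the dimethoxymethyl member, -0.11 e, while the charge on C2 at the transition state of the dimethoxymethyl member, -0.25 e, is more negative than that at the transition state of the tert-butyl member, -0.22 e.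

Where does each step end? The reaction energy in electronic energy between the minima at the two ends of the path at ωB97M-V/def2-TZVP//B3LYP-D3(BJ)/def2-SVP in the gas phase for the dimethoxymethyl member, -92.4 kcal/mol, is lower than that for the tert-butyl member, -87.1 kcal/mol.

One more pair of barriers closes these notes. The calculation also gives a barrier for the dimethoxymethyl member of 12.4 kcal/mol in electronic energy above the complex of the two partners at B3LYP-D3(BJ)/def2-SVP in the gas phase. Beside it stands a barrier for the tert-butyl member of 14.3 kcal/mol in electronic energy above the complex of the two partners at B3LYP-D3(BJ)/def2-SVP in the gas phase.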